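Which groups sit on or next to the reacting atoms? The step as drawn is `O=[c:1]1[o:3][c:8](-c2ccc(Cc3ccccc3)cc2)[n:4][s:6]1>>O=[C:1]=[O:3].c1ccc(Cc2ccc([C:8]#[N+:4][S-:6])cc2)cc1`. The reactant ring holds five atoms, in the order C1, O3, C8, N4, S6, and S6 is bonded back to C1. C8 carries an aryl group: a phenyl ring joined directly to C8, whose para position bears a benzyl group, so a methylene bridge links it to a second phenyl ring. C1 carries a doubly bonded exocyclic oxygen and stands between O3 and S6. O3 and S6 each have their two ring bonds and nothing else, and N4 has its bonds to C8 and S6 and nothing else. C8 therefore has O3 and N4 as ring neighbours and the aryl group as its third neighbour.

As drawn, from left to right, this step is a loss of carbon dioxide from a 1,3,4-oxathiazol-2-one to a nitrile sulfide.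

Which bonds break? Two do, C8-O3 and S6-C1, and both belong to the ring. Cutting these two divides the ring into two fragments. C1 and O3 leave as one of them, along with the exocyclic oxygen. C8, N4 and S6 stay joined as the other, and the aryl group stays on C8. The step makes no bond between atoms that were apart in the reactant.

What becomes of the bonds that remain at the reacting atoms? C1-O3 rises to a double bond, and C1 then stands between two doubly bonded oxygens in carbon dioxide, `O=C=O`. C8-N4 rises to a triple bond in the other product, `[S-:6][N+:4]#[C:8]c1ccc(Cc2ccccc2)cc1`. That product is a chain running from the aryl group through C8 and N4 to S6, and S6 now has N4 as its one neighbour. It is drawn with a positive formal charge on N4 and a negative formal charge on S6, while the reactant is drawn with no formal charges.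

What stays as it was? The bond from C8 to the aryl group stands on both sides of the arrow, and so does the nitrogen-sulfur bond. The exocyclic oxygen stays on C1. The two phenyl rings and the methylene bridge between them appear unchanged in the nitrile sulfide.

At B3LYP-D3(BJ)/def2-SVP in the gas phase: electronic energies, counted from the minimum at the reactant end of the path; a bond's progress is the share made of its change in Wiberg bond order between the path's two ends. This step's barrier is 33.5 kcal/mol and its reaction energy +8.5 kcal/mol. The saddle point in numbers: C8-O3 2.05 Å (bond order 0.27) and S6-C1 2.19 Å (bond order 0.53).

At the saddle point the two breaking bonds have come 62% of their way on the mean; its class, 44 steps computed alike, has a median of 62%, with eight of ten from 61% to 63%: this step lies at that median. Cut in two at their median reaction energy, +8.6 kcal/mol, these steps stand so: the less uphill half has its saddle points at a median of 62%, the other half at 62%: within a point of each other: in this class the two halves do not part; this step is of the less uphill half. Three classes computed alike, in the order of their median reaction energies, each with that median and with the median of how far the bonds have come at its saddle points: a 1,3-dipolar cycloaddition of a nitrile oxide to an alkene, 1,461 steps: -34.6 kcal/mol, 26%; a transfer of two hydrogens from an amine borane to a carbonyl group, 97 steps: -15.3 kcal/mol, 38%; this step's class, 44 steps: +8.6 kcal/mol, 62%. Over the steps of this step's class the bond in C8-O3's place is the further along at the saddle point in 100 of every 100, the one in S6-C1's place in 0; in 0 the two are level or no call can be made; in this step C8-O3 is the further along. Eight of ten or more of the steps of this step's class keep within one point of its median; allow for as much on a next step of the class. This step's barrier is better taken from ωB97M-V/def2-TZVP, which on the same geometries gives 41.0 kcal/mol. ωB97M-V/def2-TZVP also gives this step a reaction energy of +17.2 kcal/mol, though it may overshoot there. At ωB97M-V/def2-TZVP the median reaction energy for this step's class would be about +18 kcal/mol in place of +8.6 kcal/mol. At ωB97M-V/def2-TZVP the median reaction energy for the 1,3-dipolar cycloaddition of a nitrile oxide to an alkene would be about -45 kcal/mol in place of -34.6 kcal/mol.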